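At the reactant end of the path stands a single molecule, `C[C@H:7]([C:9]#[CH:6])[CH2:1][OH:4]`, with every bond still as drawn. C7 carries a methyl group, the alkyne carbon C9 and the hydroxymethyl carbon C1. C9 is triply bonded to the terminal carbon C6, and C1 bears O4, which holds H4. The products are `C[CH:7]=[C:9]=[CH2:6]` and `[O:4]=[CH2:1]`, an allene and formaldehyde.

Comparison of the two sides identifies the bonds involved. C6-H4 forms. O4-H4 breaks, and C7-C1 breaks as well. C1-O4 rises to a double bond, C7-C9 rises to a double bond, and C9-C6 drops to a double bond. The atoms H4, O4, C1, C7, C9 and C6 are linked in that sequence in the reactant, so the new bond to hydrogen closes the chain on itself, and the reacting atoms form a ring of six atoms at the transition state.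

The drawn structures leave several things open. Does the hydrogen pass from O4 to C6 in the same event in which the carbon skeleton parts, or is there an intermediate stage? Where along the path does the transition state lie? How far has each of the three forming and breaking bonds come at that point? How high is the barrier?

Two conventions are needed for what comes next. For the bonds, by bond order is meant the Wiberg bond order in the IAO basis, by charge the IAO charge. For the energies, unless something else is named, an energy here is an electronic energy at B3LYP-D3(BJ)/def2-SVP in the gas phase, and a barrier is counted from the minimum at the reactant end of the path.

The place to begin is near the start of the stretch, with attention to the distance between H4 and the terminal alkyne carbon and to the length of the carbon-carbon bond that is to be cut. The calculation places the molecule as follows: 4% into the stretch of the path in which the bonds change, the electronic energy at B3LYP-D3(BJ)/def2-SVP in the gas phase stands at 12.3 kcal/mol above the minimum at the reactant end of the path; C6-H4 is 1.92 Å long (bond order 0.05), O4-H4 is 0.97 Å long (0.80), C7-C1 is 1.63 Å long (0.90).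

On the question of stages, the calculation finds that the path has a single stage. As for the location of the saddle point, the transition state lies at 54% of the stretch of the path in which the bonds change, and judged by how far the bond changes have come, the transition state is central.

The three bonds can then be examined at the saddle point itself. For the hydrogen in transit between its two partners, the calculation finds that O4-H4 and C6-H4 are about equally far along at the transition state. For the skeleton against the hydroxyl bond, C7-C1 and O4-H4 are about equally far along at the transition state. The midpoints of the individual changes are also available: C7-C1 reaches half of its change at 52% of the stretch of the path in which the bonds change, O4-H4 reaches half of its change at 53% of that stretch, and C6-H4 reaches half of its change at 54% of that stretch.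

The height of the saddle point is the remaining question. The calculation gives a barrier of 38.3 kcal/mol in electronic energy above the minimum at the reactant end of the path at B3LYP-D3(BJ)/def2-SVP in the gas phase. A single-point evaluation on the same geometries gives a barrier of 46.1 kcal/mol in electronic energy above the minimum at the reactant end of the path at ωB97M-V/def2-TZVP//B3LYP-D3(BJ)/def2-SVP in the gas phase.

What is left to inspect is the product end, where the two fragments are still neighbours; the quantities of interest are the separation of C7 from C1 and the remaining contact of H4 with O4. According to the calculation, 99% into the stretch of the path in which the bonds change, the electronic energy at B3LYP-D3(BJ)/def2-SVP in the gas phase stands at 18.9 kcal/mol above the minimum at the reactant end of the path; C6-H4 is 1.10 Å long (bond order 0.87), O4-H4 is 1.94 Å long (0.04), C7-C1 is 2.47 Å long (0.08).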